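On seeing `C=[C:1](N)/[C:6]([NH2:2])=[CH:4]/C` set beside `C=[C:1](N)[CH:4](C)[C-:6]=[NH2+:2]`, the forecaster thought of a shift of one carbon from one neighbour to the next. As drawn, C1 carries an amino group and a terminal methylene, and in the reactant it is joined to C6. C6 holds the amino nitrogen N2 and a double bond to C4, which bears a methyl group. In the product, C1 stands on C4, and C6 is written with a negative formal charge next to a positively charged N2. The labelled reaction is `C=[C:1](N)/[C:6](=[CH:4]/C)[NH2:2]>>C=[C:1](N)[CH:4](C)[C-:6]=[NH2+:2]`. Two bonds change as drawn: C1-C4 forms and C6-C1 breaks. C1, C4 and C6 are the three atoms of the ring at the transition state.

The forecaster pictured C1 bridging C6 and C4 at the saddle point, and it reasoned that both partial bonds would be present there. The forecaster reasoned that the product should cost a great deal of energy, since conjugation between the two amino-substituted alkenes would be lost and a divalent carbon would be created. It thought that donation from N2 would steady that carbon without making up the cost. The forecaster argued that the reverse shift would carry a barrier of its own, so the forward barrier should be the energy of reaction plus that increment. The forecaster inferred that a climb of this kind should put the transition state close to the product. The forming bond was therefore expected to be already fairly short, while the breaking bond should be appreciably stretched but still present.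

The geometry comes before any energy. The breaking bond starts with C6-C1 at 1.49 Å at the reactant end of the path, and the new bond ends with C1-C4 at 1.52 Å at the product end of the path. Between these limits the calculation places the saddle point at 1.80 Å for C1-C4 and 1.73 Å for C6-C1 at the transition state. The stationary point has a single imaginary frequency of 548i cm-1. As for the motion along that mode, of the stretching of the two forming and breaking bonds in the imaginary mode, C1-C4 makes up 50%.

How far has each bond changed at that point? On the conventions, charges are IAO charges and bond orders are Wiberg bond orders in the IAO basis, at B3LYP-D3(BJ)/def2-SVP. The calculation gives a bond order of 0.54 for C1-C4 at the transition state and a bond order of 0.62 for C6-C1. Expressed as progress, C1-C4 has covered 55% of the way to its product bond order, and C6-C1 has covered 39% of the way to its product bond order. For the pair as a whole, the two forming and breaking bonds have made 47% of their change in bond order on average. The calculation also gives a synchronicity of 0.84 at the transition state, and the path has a single stage. The two bonds that stay in place throughout the step show a bond order of 1.25 for C6-N2 at the transition state and a bond order of 1.30 for C6-C4. The charges on the carbon that is left behind can be followed as well: the calculation gives C6 with a charge of 0.09 e at the reactant end of the path and then C6 with a charge of -0.13 e at the transition state.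

The energies need a convention of their own: unless something else is named, an energy here is an electronic energy at M06-2X/def2-TZVP on geometries from B3LYP-D3(BJ)/def2-SVP in the gas phase, and a barrier is counted from the minimum at the reactant end of the path. The calculation gives a 69.7 kcal/mol barrier in electronic energy above the minimum at the reactant end of the path at M06-2X/def2-TZVP//B3LYP-D3(BJ)/def2-SVP in the gas phase. For the two ends of the path it gives a reaction energy of 33.2 kcal/mol in electronic energy between the minima at the two ends of the path at M06-2X/def2-TZVP//B3LYP-D3(BJ)/def2-SVP in the gas phase.

The guesses can now be taken one by one. On the height of the climb, the blind forecast of 62.0 kcal/mol for the barrier in electronic energy above the minimum at the reactant end of the path at M06-2X/def2-TZVP//B3LYP-D3(BJ)/def2-SVP in the gas phase came out 7.7 kcal/mol too low. On the new bond, the blind forecast of 1.78 Å for C1-C4 at the transition state came out 0.02 Å too short, which counts as a hit. On the bond that is given up, the forecast of 1.95 Å for C6-C1 came out 0.22 Å too long. On the place of the saddle point along the path, the blind forecast that the transition state would be late does not hold: this is a central transition state.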